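Student: In `CC(=O)[N-:2]/[N+:8](C)=[N:7]/C.C[C:3](CC#N)=[CH2:6]>>CC(=O)[N:2]1[N:8](C)[N:7](C)[CH2:6][C@:3]1(C)CC#N`, how far along its path does the saddle point lie, and does this step go with its class?

Tutor: Let us start with the bonds that have to change. N7-C6 and N2-C3 are the two new bonds, and neither exists on the left of the arrow. N7-N8 drops to a single bond, and C6-C3 drops to a single bond. No bond breaks outright in the drawing. The step drawn here, read from left to right, is a 1,3-dipolar cycloaddition of an azimine to an alkene.

Take the azimine, `C/[N:7]=[N+:8](\C)[N-:2]C(C)=O`. It holds an open chain of three nitrogen atoms. N2, at one end, carries the formal negative charge and an acetyl group, whose carbonyl carbon is bonded directly to it. N8, the middle nitrogen, carries the formal positive charge and a methyl group. N7, at the other end, carries a methyl group and is joined to N8 by the double bond.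

Now the alkene, `[CH2:6]=[C:3](C)CC#N`. Its double bond joins C6 and C3. C6 is a bare methylene end, with two hydrogens and no other group. C3 is the substituted end: it carries a methyl group and a cyanomethyl group, whose methylene links C3 to the cyano group. The cyano group stands one carbon away from C3 and takes no part in the bonds that change.

So each end of the azimine finds one end of the alkene. N7, with its methyl group, bonds to the bare methylene end C6, and N2, with its acetyl group, bonds to C3, the carbon with two substituents.

The product, `CC(=O)[N:2]1[N:8](C)[N:7](C)[CH2:6][C@:3]1(C)CC#N`, holds a five-membered ring that runs N2, N8, N7, C6, C3 and back to N2. All three nitrogens are neutral there, and each keeps its group: acetyl on N2, methyl on N8, methyl on N7. C3 now has four different links, to N2, to C6, to its methyl group and to its cyanomethyl group, and the product is drawn with one configuration at that carbon. C6 has become a ring methylene between N7 and C3.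

At the saddle point, the reacting atoms form a ring of five atoms, and the arrangement is exo. How far have N7-C6 and N2-C3 come there?

A bond's progress is the share made of its change in Wiberg bond order from end to end of the path; the energies, electronic, in the gas phase, at B3LYP-D3(BJ)/def2-SVP, count from the complex of the two partners. 10.8 kcal/mol is the barrier, -38.7 kcal/mol the reaction energy. The saddle point in numbers: N7-C6 2.13 Å (bond order 0.39) and N2-C3 2.16 Å (bond order 0.31). At the saddle point the two forming bonds have come 36% of their way on the mean; its class, 45 steps computed alike, has a median of 39%, with eight of ten from 35% to 41%: this step lies at the lower edge of that span, within a point of its end. Of these steps the half with a reaction energy of -26.9 kcal/mol or under has its saddle points at a median of 38%, the other half at 40%: in this class the bonds have come less far at the saddle points of the more downhill steps; this step is of the more downhill half. Taken class by class, 87 classes computed alike: the classes' saddle points lie at a median of 27% in the third with the most downhill median reaction energies (-107.9 kcal/mol to -31.5 kcal/mol), 39% in the middle third, 51% in the third at the uphill end (-9.5 kcal/mol to +39.7 kcal/mol); this step's class, at -26.9 kcal/mol, belongs to the middle third; for related steps textbooks know this direction, the more downhill the earlier the saddle point, as the Hammond postulate. A next step of this step's class has 4 points to allow for around the class's median: eight of ten or more of its steps keep within that; less far the more downhill that next step is.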